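I start with what the forecaster could see: the two drawn structures, the list of bonds that change, the level and the medium. It saw no energy, no length, no bond order. I take the same view before I look at anything else.

The reactant is `[H]/N=C1/[CH:2]=[N:9][C:7](=O)[NH:4]C1`. Its ring has six atoms. In that ring N4 is bonded to the carbonyl carbon C7, C7 to N9, and N9 by a double bond to C2. The product is `[H]/N=C1\C[NH:4][CH:2]1[N:9]=[C:7]=O`. Here the ring has four atoms, and an isocyanate group hangs on C2 through N9. I commit to the bookkeeping. N4-C2 forms. N4-C7 breaks. C2-N9 drops to a single bond. C7-N9 rises to a double bond. The whole labelled change is `[H]/N=C1\C[NH:4][C:7](=O)[N:9]=[CH:2]1>>[H]/N=C1\C[NH:4][CH:2]1[N:9]=[C:7]=O`. The reacting atoms N4, C7, N9 and C2 form a ring of four atoms at the saddle point.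

Now the forecaster's reasoning. It reasoned that N4 would give up its amide bond to C7 at a cost. It expected the small ring that closes at C2 to be costly as well. The forecaster thought that a shift through four centres would have no good orbital pathway and no stabilisation of charge. It argued that the missing solvent would add to the price. From all this it expected a large activation energy. The forecaster judged that the product should sit above the reactant, so it expected a late transition state. It therefore pictured a rather short forming bond, and it pictured a substantially stretched breaking bond.

On to the calculation. I take the geometry before any energy. The new bond comes up for inspection, and the optimised saddle point has an N4-C2 distance of 1.86 Å at the transition state. For reference, the finished bond shows an N4-C2 distance of 1.47 Å at the product end of the path. The blind forecast of 1.75 Å for N4-C2 at the transition state was 0.11 Å too short, which counts as a hit.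

I move to the amide bond. It starts from an N4-C7 distance of 1.38 Å at the reactant end of the path. At the saddle point I find an N4-C7 distance of 1.59 Å at the transition state. On this length, the forecast of 1.95 Å for N4-C7 was 0.36 Å too long.

How far have the bonds come in bond order? A convention is needed: charges are IAO charges and bond orders are Wiberg bond orders in the IAO basis, at B3LYP-D3(BJ)/def2-SVP. In these terms N4-C2 stands at 56% of its change in bond order at the transition state, and N4-C7 stands at 37% of its change in bond order. I note that on average the two forming and breaking bonds stand at 47% of their change in bond order. The two bonds that only change order appear as C2-N9 with a bond order of 1.26 and C7-N9 with a bond order of 1.36. As to where the saddle point lies on the path, the blind forecast that the transition state would be late does not hold: this is a central transition state.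

What does the motion across the top look like? The structure has a single imaginary frequency of 579i cm-1. Within that mode N4-C2 makes up 92% of the stretching of the two forming and breaking bonds in the imaginary mode. Also, the path runs in one stage.

Energy is what remains. I fix the convention: what follows is electronic energy at ωB97M-V/def2-TZVP on geometries from B3LYP-D3(BJ)/def2-SVP in the gas phase wherever nothing else is named, with each barrier counted from the minimum at the reactant end of the path. The product side gives a reaction energy in electronic energy between the minima at the two ends of the path at ωB97M-V/def2-TZVP//B3LYP-D3(BJ)/def2-SVP in the gas phase that comes to 19.0 kcal/mol. Then the climb itself. Keeping the structures of the saddle point and of the minima on both sides as B3LYP-D3(BJ)/def2-SVP gave them, the barrier in electronic energy above the minimum at the reactant end of the path in the gas phase is 60.6 kcal/mol at B3LYP-D3(BJ)/def2-SVP, 59.4 kcal/mol at M06-2X/def2-TZVP and 57.2 kcal/mol at ωB97M-V/def2-TZVP. Against that figure, the blind forecast of 52.0 kcal/mol for the barrier in electronic energy above the minimum at the reactant end of the path at ωB97M-V/def2-TZVP//B3LYP-D3(BJ)/def2-SVP in the gas phase was 5.2 kcal/mol too low.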